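`N#Cc1ccc([C:5]2=[CH:7][CH:4]=[CH:6][CH2:2][S:9]2)cc1`

S9-C2 is the bond to break in `N#Cc1ccc([C:5]2=[CH:7][CH:4]=[CH:6][CH2:2][S:9]2)cc1>>N#Cc1ccc([C:5](/[CH:7]=[CH:4]\[CH:6]=[CH2:2])=[S:9])cc1`, and the drawing has no bond to make between atoms that start apart. As drawn, from left to right, this step is a six-electron ring opening of a 2H-thiopyran, in which the bond from sulfur to the saturated ring carbon breaks, to an open-chain thiocarbonyl compound with a cis middle double bond. Notes on the reactant: its six-membered ring runs S9, C5, C7, C4, C6, C2 and back to S9. C5-C7 and C4-C6 are its two double bonds, joined through the single bond C7-C4. C2 is the methylene carbon, bonded to S9 and C6 and carrying two hydrogens. S9 is divalent, bonded to C2 and C5. C5 carries the aryl group, a benzene ring with a cyano group para to C5, and C7, C4 and C6 carry one hydrogen each. Now what is new in the product. S9-C5 rises to a double bond, leaving S9 terminal and C5 a thiocarbonyl carbon bearing the aryl group and the chain. C7-C4 rises to a double bond, the cis one. C2-C6 rises to a double bond, and C2 is now a terminal methylene. C5-C7 and C4-C6 each drop to a single bond. Electronic energies in the gas phase, barriers from the reactant at its lowest located minimum; both levels on geometries from B3LYP-D3(BJ)/def2-SVP. This step's barrier reads 33.4 kcal/mol at M06-2X/def2-TZVP and 34.1 kcal/mol at ωB97M-V/def2-TZVP, a move by +0.7 kcal/mol. The moves of 290 steps computed alike in its class have the median +1.2 kcal/mol; between +0.8 kcal/mol and +1.4 kcal/mol fall eight of ten moves: this step lies under the lower end of that span. The class's median added to the barrier at M06-2X/def2-TZVP estimates the barrier at ωB97M-V/def2-TZVP for a next step computed alike, 0.4 kcal/mol being the allowance: in the class itself that held for eight of ten or more of the steps. With nothing added this step's barriers at M06-2X/def2-TZVP and at ωB97M-V/def2-TZVP lie 0.7 kcal/mol apart; the sum with the median, 34.6 kcal/mol, is 0.5 kcal/mol off, outside the allowance. This step is one of the 290 steps counted.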